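`C[Se:8]c1c(F)c(F)c(F)c(F)c1F.C1CC1[C:2](=[O:7])[O:5][OH:4]`

The bonds to account for are these: Se8-O4 and H4-O7 have to form, and O4-H4 and O4-O5 have to break, in the step drawn as `C[Se:8]c1c(F)c(F)c(F)c(F)c1F.C1CC1[C:2](=[O:7])[O:5][OH:4]>>C[Se@@:8](c1c(F)c(F)c(F)c(F)c1F)=[O:4].C1CC1[C:2]([OH:7])=[O:5]`. As drawn, from left to right, this step is an oxidation of a selenide to the selenoxide by a peracid.

The selenide carries a methyl group and a six-membered carbon ring with five fluorine atoms on it. The peracid has a three-membered carbon ring on its carbonyl carbon. That carbon is C2. C2 holds O7 by a double bond and O5 by a single bond, O5 is joined to O4, and O4 holds H4. On the right-hand side O4 is bonded to Se8, the former H4 is bonded to O7, and O5 has parted from O4. As drawn, O5-C2 rises to a double bond and C2-O7 drops to a single bond. O4 stands in O4-H4, O4-O5 and Se8-O4, so O4 is the atom to watch. H4-O7 ties the hydrogen to the oxygen that was double-bonded to C2. Selenium in the product carries the same methyl group and the same ring, plus O4.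

Reading the path takes two conventions. The setting, unless another is named: electronic energy, B3LYP-D3(BJ)/def2-SVP, the gas phase, with a barrier measured from the complex of the two partners. By bond order is meant the Wiberg bond order in the IAO basis. The path runs in one stage.

The atoms to look at are Se8 and O4, then O4 and O5, then H4 with its two oxygens O4 and O7. 4% into the stretch of the path in which the bonds change, the electronic energy at B3LYP-D3(BJ)/def2-SVP in the gas phase stands at 12.3 kcal/mol above the complex of the two partners; Se8-O4 is 2.55 Å long (bond order 0.10), H4-O7 is 1.75 Å long (0.09), O4-H4 is 0.99 Å long (0.75), O4-O5 is 1.50 Å long (0.88).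

Where does the transition state lie? The transition state lies at 42% of the stretch of the path in which the bonds change. Early or late is judged here by the bond orders: on average the four forming and breaking bonds have come 28% of their way at the transition state (early under 40%, late over 60%), which makes it early; the place on the way, in per cent of the stretch, is a second measure.

Which bonds have come further at that point? At the transition state, H4-O7 is less advanced than Se8-O4, and at the transition state, O4-H4 is less advanced than O4-O5. H4-O7 and O4-H4 are about equally far along at the transition state.

How high is the climb to that transition state? The calculation gives a 19.0 kcal/mol barrier at B3LYP-D3(BJ)/def2-SVP in the gas phase, in electronic energy, above the complex of the two partners. Beside it stands a 27.4 kcal/mol barrier at ωB97M-V/def2-TZVP//B3LYP-D3(BJ)/def2-SVP in the gas phase, in electronic energy, above the complex of the two partners.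

Next, look again at Se8-O4 and O4-O5, the two bonds on the oxygen that moves, and at H4 between O4 and O7. 49% into the stretch of the path in which the bonds change, the electronic energy at B3LYP-D3(BJ)/def2-SVP in the gas phase stands at 18.8 kcal/mol above the complex of the two partners; Se8-O4 is 2.13 Å long (bond order 0.55), H4-O7 is 1.63 Å long (0.15), O4-H4 is 1.01 Å long (0.71), O4-O5 is 1.95 Å long (0.39). The point at 49% of that stretch is not the path's end: its energy stands 50.0 kcal/mol above the minimum at the product end of the path. The calculation finds a -31.2 kcal/mol reaction energy at B3LYP-D3(BJ)/def2-SVP in the gas phase, in electronic energy, between the minima at the two ends of the path.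

Do the bonds change together or one after the other? Along the path H4-O7 lags behind O4-O5, and along the path O4-H4 lags behind Se8-O4. Along the path H4-O7 and O4-H4 change together.

At what point along the path is each bond half changed? O4-O5 is half changed at 40% of the stretch of the path in which the bonds change, and Se8-O4 is half changed at 51% of that stretch. H4-O7 is half changed at 89% of that stretch, and O4-H4 is half changed at 89% of that stretch.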